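How high is the barrier when this three-atom unit closes a ring with this alkene, and how far does that number differ from one surrounding to another?

Let us begin with the reaction as drawn, `[CH:1]#[N+:5][NH-:4].C[C:8](C1CC1)=[CH2:9]>>C[C@:8]1(C2CC2)[CH:1]=[N:5][NH:4][CH2:9]1`, and with what sits on each reacting atom. On the left, C1 carries one hydrogen and is joined by a triple bond to N5. N5 bears the formal positive charge and has no hydrogen, and N4 next to it bears the formal negative charge and one hydrogen. The atoms C1, N5 and N4 form a chain, neutral overall, with C1 and N4 at its two ends. Beside it stands the alkene. C9 is its methylene end, with two hydrogens. C8 is the other end: it carries a methyl group and a cyclopropyl ring, and no hydrogen.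

Now read across the arrow. The product joins C1 to C8 and N4 to C9, so the two ends of the chain meet the two ends of the double bond. The carbon end of the chain meets the substituted carbon, and the nitrogen end meets the methylene end. That closes a five-membered ring of C8, C1, N5, N4 and C9 in the product. C1 keeps its hydrogen and has a double bond to N5 in the product, and N4 keeps its hydrogen. The formal charges on N5 and N4 are gone as drawn. C8 ends up with four different groups on it: the methyl group, the cyclopropyl ring, C1 and C9. The cyclopropyl ring stands intact in the product, with its three carbons.

At the transition state of this step the reacting atoms form a ring of five atoms. The question now is how high that saddle point stands.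

No structure was relaxed in a solvent: each number there rests on single points at the gas-phase geometries and is set against the gas phase; energies are electronic, at B3LYP-D3(BJ)/def2-SVP, the barrier counted from the complex of the two partners; 0.5 kcal/mol or less counts as about the same. The calculation finds a barrier of 13.8 kcal/mol in the gas phase. The conductor-like model raises the barrier by 0.7 kcal/mol in acetonitrile and raises it by 0.4 kcal/mol in toluene: the second counts as about the same as in the gas phase. SMD raises the barrier by 0.2 kcal/mol in acetonitrile and leaves it unchanged to the tenth of a kcal/mol in toluene: both count as about the same as in the gas phase. For each solvent the two continuum models, the conductor-like one and SMD, give barriers within 0.5 kcal/mol of each other. By charge is meant the IAO charge. The labelled atoms are C1, N5 and N4 of the three-atom chain and C8 and C9 of the alkene: C1-C8 and N4-C9 form, C1-N5 drops to a double bond, C8-C9 drops to a single bond, and N5-N4 is drawn single on both sides. The labelled atoms bear 0.31 e less charge, whatever its sign, at the transition state than at the reactant end of the path. Of every 100 steps computed alike whose labelled atoms bear over 0.10 e less charge, signs aside, at the transition state, acetonitrile in the conductor-like model lowers the barrier in 31, leaves it about the same in 36 and raises it in 33: this step is one of the 33 with the higher barrier; in SMD acetonitrile leaves this step's barrier about the same.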